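Look with me at the bonds that have to be made and broken in `FC(F)(F)[C:6]#[N+:1][O-:8].COC(=O)[C:4]1=[CH:9]C(=O)C=CC1=O>>COC(=O)[C@@:4]12C(=O)C=CC(=O)[C@@H:9]1[C:6](C(F)(F)F)=[N:1][O:8]2`. Two bonds form: C6-C9 and O8-C4. Does anything break outright? As drawn, no bond breaks, and every atom of both partners ends up in the one product. C6-N1 goes from a triple bond to a double bond, and C9-C4 drops to a single bond. You will see O8-N1 drawn as a single bond on both sides of the arrow.

What are the two partners? One is a nitrile oxide: C6 carries the trifluoromethyl group and is triple-bonded to N1, and N1 carries O8. As drawn, N1 bears a formal plus charge and O8 a formal minus charge. The other partner is a six-membered ring with two ketone carbonyl groups and two carbon-carbon double bonds. One of those double bonds has a hydrogen on each of its carbons. The other is C9-C4: C4 carries the methyl ester group, C9 carries a hydrogen, and each of them is bonded to a ring carbonyl carbon.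

Which end goes where? Read it off the arrow: O8 lands on C4, the carbon with the ester group, and C6 lands on C9, the carbon with the hydrogen. In the product, C9 keeps its hydrogen, C6 keeps the trifluoromethyl group, and N1 and O8 bear no formal charges. A new ring closes through C4, O8, N1, C6 and C9, and it shares C9-C4 with the six-membered ring. The other carbon-carbon double bond and both ketone carbonyl groups stand in the product as drawn in the reactant.

In the transition state of this step, a carbonyl group conjugated with the reacting double bond is s-cis to that bond, and the reacting atoms form a ring of five atoms there. What does it cost you to reach that saddle point?

Energies are electronic, at B3LYP-D3(BJ)/def2-SVP; the barrier is counted from the complex of the two partners; each number in a solvent rests on single points at the gas-phase geometries and is set against the gas phase; 0.5 kcal/mol or less counts as about the same. For this cycloaddition the calculation gives a barrier of 10.6 kcal/mol in the gas phase. The conductor-like model leaves the barrier unchanged to the tenth of a kcal/mol in acetonitrile and leaves it unchanged to the tenth of a kcal/mol in toluene: both count as about the same as in the gas phase. SMD raises the barrier by 0.6 kcal/mol in acetonitrile and raises it by 0.8 kcal/mol in toluene. The two continuum models part most for toluene: SMD gives a barrier 0.8 kcal/mol higher than the conductor-like model. By charge is meant the IAO charge. The labelled atoms are C6, N1 and O8 of the nitrile oxide and C4 and C9 of the six-membered ring: C6-C9 and O8-C4 form, C6-N1 goes from triple to double, C9-C4 drops to a single bond, and O8-N1 is drawn single on both sides. At the transition state the labelled atoms bear 0.20 e less charge, signs aside, than at the reactant end of the path. Of every 100 steps computed alike whose labelled atoms bear over 0.10 e less charge, signs aside, at the transition state, acetonitrile in the conductor-like model lowers the barrier in 31, leaves it about the same in 35 and raises it in 34: this step is one of the 35 with about the same barrier; in SMD acetonitrile raises this step's barrier.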